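`C/[CH:9]=[N+:4](/C)[O-:5].C[C:1]#[C:3]CC#N`

Look first at the groups on the reacting atoms. In the nitrone, C9 carries a methyl group and a hydrogen, N4 carries a methyl group and the positive charge, and O5 carries the negative charge. In the alkyne, the triple bond joins C1, which bears a methyl group, to C3, which bears a cyanomethyl group. Put the partners side by side and you have the whole step: `C/[CH:9]=[N+:4](/C)[O-:5].C[C:1]#[C:3]CC#N>>C[C@@H:9]1[N:4](C)[O:5][C:1](C)=[C:3]1CC#N`.

The step drawn here, read from left to right, is a 1,3-dipolar cycloaddition of a nitrone to an alkyne.

What has to change? Two bonds form, C9-C3 and O5-C1. C9-N4 drops to a single bond, and C1-C3 drops to a double bond.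

How high should the climb be? The forecaster reasoned that the linear alkyne would have to bend. It thought the cyano group too remote to conjugate with the triple bond. It expected a barrier above those of activated alkynes.

And how far down should the step go? The forecaster argued that two pi bonds give way to two sigma bonds, and it judged the weak nitrogen-oxygen single bond in the ring a cost against that gain. It expected a clearly downhill step.

So what does the calculation say? Unless something else is named, barriers are counted from the separated molecules and given in electronic energy, in the gas phase, at ωB97M-V/def2-TZVP//B3LYP-D3(BJ)/def2-SVP. You start from a 13.2 kcal/mol barrier at ωB97M-V/def2-TZVP//B3LYP-D3(BJ)/def2-SVP in the gas phase, in electronic energy, above the separated molecules. The blind forecast of 20.0 kcal/mol for the barrier in electronic energy above the separated molecules at ωB97M-V/def2-TZVP//B3LYP-D3(BJ)/def2-SVP in the gas phase was 6.8 kcal/mol too high.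

Now, what does "the barrier" become as you leave the bare electronic energy? With zero-point energy you reach a 14.6 kcal/mol barrier at ωB97M-V/def2-TZVP//B3LYP-D3(BJ)/def2-SVP in the gas phase, in electronic energy with zero-point energy, above the separated molecules. Enthalpy brings a 13.9 kcal/mol barrier at ωB97M-V/def2-TZVP//B3LYP-D3(BJ)/def2-SVP in the gas phase, in enthalpy, above the separated molecules. Free energy then gives a 28.4 kcal/mol barrier at ωB97M-V/def2-TZVP//B3LYP-D3(BJ)/def2-SVP in the gas phase, in free energy (harmonic, 1 atm), above the separated molecules.

What about the soft vibrations? The treatment of low modes after Grimme gives each vibration an entropy between that of a harmonic oscillator and that of a free rotor, the softer the vibration the closer to the rotor, while zero-point energy and enthalpy stay harmonic. That treatment yields a 28.4 kcal/mol barrier at ωB97M-V/def2-TZVP//B3LYP-D3(BJ)/def2-SVP in the gas phase, in free energy (low modes after Grimme, 1 atm), above the separated molecules. Turn to the other standard state and you find a 26.5 kcal/mol barrier at ωB97M-V/def2-TZVP//B3LYP-D3(BJ)/def2-SVP in the gas phase, in free energy (low modes after Grimme, 1 M), above the separated molecules.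

Next, keep the geometries and change the level. The barrier in electronic energy above the separated molecules in the gas phase, always with the saddle point and the minima on both sides as optimised at B3LYP-D3(BJ)/def2-SVP, comes to 8.1 kcal/mol at B3LYP-D3(BJ)/def2-SVP, 12.7 kcal/mol at M06-2X/6-311+G(d,p), 9.9 kcal/mol at M06-2X/6-31G(d), 14.8 kcal/mol at M06-2X/def2-TZVP and 13.2 kcal/mol at ωB97M-V/def2-TZVP.

And a surrounding medium? At B3LYP-D3(BJ)/def2-SVP, in electronic energy, the SMD (solvation model based on density) continuum model of acetonitrile in place of the gas phase raises the barrier, counted from the separated molecules, by 5.3 kcal/mol.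

Where does the step lead? The two sides show a reaction energy of -51.5 kcal/mol at ωB97M-V/def2-TZVP//B3LYP-D3(BJ)/def2-SVP in the gas phase, in electronic energy, between the separate, relaxed molecules of the two sides. The blind forecast of -30.0 kcal/mol for the reaction energy in electronic energy between the separate, relaxed molecules of the two sides at ωB97M-V/def2-TZVP//B3LYP-D3(BJ)/def2-SVP in the gas phase was 21.5 kcal/mol too high. The path itself shows a reaction energy of -42.9 kcal/mol at ωB97M-V/def2-TZVP//B3LYP-D3(BJ)/def2-SVP in the gas phase, in electronic energy, between the minima at the two ends of the path.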